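Take a look at the step as drawn: `CO[C:8](=[O:3])[CH-:4][N+:2]#[C:1]c1ccc(C)cc1>>CO[c:8]1[o:3][c:1](-c2ccc(C)cc2)[n:2][cH:4]1`. What sits on the reacting atoms? C1 carries a benzene ring that has a methyl group at the para position, and C1 is bonded to N2, which bears the formal positive charge. Next to N2 stands C4, with one hydrogen and the formal negative charge. C4 is joined to C8, the carbon of the ester group, and C8 holds the methoxy group and the carbonyl oxygen O3. Now follow the atoms round: O3, C8, C4, N2, C1. Join the two ends and a ring closes, so C1-O3 forms. The product on the right holds a five-membered ring. In that ring C8-O3 drops to a single bond, C1-N2 drops from a triple to a double bond, and C4-C8 gains double-bond character.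

As drawn, from left to right, this step is a ring closure of a C-acyl nitrile ylide to an oxazole.

You have one saddle point here. How high is its barrier, and is that one number or several? Which kind of energy do you quote, and what happens when the level changes? Let us fix a convention. Unless something else is named, an energy here is an electronic energy at ωB97M-V/def2-TZVP on geometries from B3LYP-D3(BJ)/def2-SVP in the gas phase and a barrier is counted from the minimum at the reactant end of the path. The ring closure has a 6.6 kcal/mol barrier above the minimum at the reactant end of the path, in electronic energy at ωB97M-V/def2-TZVP//B3LYP-D3(BJ)/def2-SVP in the gas phase.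

Now walk through the kinds of energy. Next in line stands a 6.3 kcal/mol barrier above the minimum at the reactant end of the path, in electronic energy with zero-point energy at ωB97M-V/def2-TZVP//B3LYP-D3(BJ)/def2-SVP in the gas phase. What about enthalpy? The calculation finds a 5.7 kcal/mol barrier above the minimum at the reactant end of the path, in enthalpy at ωB97M-V/def2-TZVP//B3LYP-D3(BJ)/def2-SVP in the gas phase. And free energy? Here the saddle point has a 6.9 kcal/mol barrier above the minimum at the reactant end of the path, in free energy (harmonic, 1 atm) at ωB97M-V/def2-TZVP//B3LYP-D3(BJ)/def2-SVP in the gas phase.

What are low modes? The treatment after Grimme gives each vibration an entropy between that of a harmonic oscillator and that of a free rotor, the closer to the rotor the softer the vibration, and it leaves zero-point energy and enthalpy harmonic. With it, the ring closure shows a 6.7 kcal/mol barrier above the minimum at the reactant end of the path, in free energy (low modes after Grimme, 1 atm) at ωB97M-V/def2-TZVP//B3LYP-D3(BJ)/def2-SVP in the gas phase. Now change the standard state. The harmonic treatment gives a 6.9 kcal/mol barrier above the minimum at the reactant end of the path, in free energy (harmonic, 1 M) at ωB97M-V/def2-TZVP//B3LYP-D3(BJ)/def2-SVP in the gas phase. The Grimme treatment gives a 6.7 kcal/mol barrier above the minimum at the reactant end of the path, in free energy (low modes after Grimme, 1 M) at ωB97M-V/def2-TZVP//B3LYP-D3(BJ)/def2-SVP in the gas phase.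

Next, keep the geometries and change the level. On the geometries optimised at B3LYP-D3(BJ)/def2-SVP, the saddle point's and those of the minima on both sides, the barrier in electronic energy above the minimum at the reactant end of the path in the gas phase comes to 6.9 kcal/mol at B3LYP-D3(BJ)/def2-SVP, 8.0 kcal/mol at M06-2X/def2-TZVP, 8.3 kcal/mol at ωB97X-D/6-311+G(d,p), 8.2 kcal/mol at ωB97X-D/def2-TZVP and 6.6 kcal/mol at ωB97M-V/def2-TZVP. How does each level stand against the level of the geometries? With B3LYP-D3(BJ)/def2-SVP as the reference, M06-2X/def2-TZVP//B3LYP-D3(BJ)/def2-SVP gives a barrier, counted from the minimum at the reactant end of the path, that is 1.1 kcal/mol higher, in electronic energy in the gas phase. Likewise, with B3LYP-D3(BJ)/def2-SVP as the reference, ωB97X-D/6-311+G(d,p)//B3LYP-D3(BJ)/def2-SVP gives a barrier, counted from the minimum at the reactant end of the path, that is 1.4 kcal/mol higher, in electronic energy in the gas phase. And in the same way, with B3LYP-D3(BJ)/def2-SVP as the reference, ωB97X-D/def2-TZVP//B3LYP-D3(BJ)/def2-SVP gives a barrier, counted from the minimum at the reactant end of the path, that is 1.3 kcal/mol higher, in electronic energy in the gas phase.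

Where does the step lead? The ring closure ends with a -22.5 kcal/mol reaction energy between the minima at the two ends of the path, in electronic energy at B3LYP-D3(BJ)/def2-SVP in the gas phase. The step shows a -28.8 kcal/mol reaction energy between the minima at the two ends of the path, in electronic energy at ωB97M-V/def2-TZVP//B3LYP-D3(BJ)/def2-SVP in the gas phase.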